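The bonds to be made and broken are named by the atom labels of the reaction as drawn, `C[C:3](C)=[CH:9][N+](=O)[O-].CC(C)[C:5](=[O:7])[O:8][OH:4]>>C[C:3]1(C)[C@@H:9]([N+](=O)[O-])[O:4]1.CC(C)[C:5]([OH:7])=[O:8]`. As drawn, from left to right, this step is an epoxidation of an alkene by a peracid (the Prilezhaev reaction). Two molecules stand on the left. The alkene is a nitroalkene: C3 carries two methyl groups and is doubly bonded to C9, and C9 carries one hydrogen and the nitro group. The peracid has an isopropyl group on C5, which is doubly bonded to O7 and singly bonded to O8; O8 is bonded to O4, and O4 bears H4. An epoxide and a carboxylic acid stand on the right. The new bonds are C3-O4, C9-O4 and H4-O7, while O4-O8 and O4-H4 are gone. O4 passes from O8 to the two alkene carbons, where it closes a three-membered ring of C3, C9 and O4. C3-C9 drops to a single bond in that ring, and C9 is drawn as a stereocentre. H4 passes from O4 to O7. In the carboxylic acid, C5-O7 drops to a single bond and O8-C5 rises to a double bond. Each reaction energy is taken between the separate, relaxed molecules of the two sides; the comparison is of electronic energies in the gas phase; the geometries come from B3LYP-D3(BJ)/def2-SVP and stay the same at both levels. This step's reaction energy reads -49.0 kcal/mol at B3LYP-D3(BJ)/def2-SVP and -45.4 kcal/mol at B3LYP-D3(BJ)/def2-TZVP: a shift of +3.6 kcal/mol. For this class (503 counted steps), the same change of level shifts the reaction energy by +2.8 kcal/mol in the median, by +2.3 kcal/mol to +3.4 kcal/mol in eight of ten; among those counted, this step lies over that span. With a further step of this class in hand, the class's rule gives its reaction energy at B3LYP-D3(BJ)/def2-TZVP as the one at B3LYP-D3(BJ)/def2-SVP plus 2.8 kcal/mol, allowing 0.6 kcal/mol (how far the span above reaches from its median); it is the shift's spread that the margin measures: how near either level comes to the true value is another matter. For this step the rule yields -49.0 kcal/mol plus 2.8 kcal/mol, that is -46.2 kcal/mol; the value computed at B3LYP-D3(BJ)/def2-TZVP is -45.4 kcal/mol; 0.8 kcal/mol apart, outside the margin.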